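Reading the groups off `C[C@@H:7]1[C:3](Cl)=[CH:9][CH2:6][S:1]1(=O)=O>>C/[CH:7]=[C:3](/Cl)[CH:9]=[CH2:6].O=[S:1]=O`: C7 carries a methyl group and one hydrogen and is a stereocentre, C6 is a bare methylene, and S1 between them carries two oxo oxygens. Next to C7 stands C3 with its chlorine, double-bonded to C9, which has one hydrogen. The reactant is a five-membered ring of one sulfur and four carbons, with one carbon-carbon double bond in it. What happens at these atoms: C7-S1 and C6-S1 break in the same step, S1 leaves with its two oxygens as sulfur dioxide, and the ring opens to a carbon chain. In that chain C7-C3 rises to a double bond, C3-C9 drops to a single bond, and C9-C6 rises to a double bond. What is new in the product is the diene: C7 and C6 now bear double bonds in place of their bonds to S1.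

36 reactions that we have computed ourselves make up a card (the numbers of one class's reactions, counted together) of this reaction's class: each is, as drawn, a cheletropic loss of sulfur dioxide from a 3-sulfolene to a diene; they all start from a 2-methyl-3-sulfolene with a group at position 3, or a 2-phenyl-3-sulfolene with a group at position 3 or 4; of each the card counts the path that forms the new stereogenic double bond in the (E) form. All energies here are electronic, at ωB97M-V/def2-TZVP//B3LYP-D3(BJ)/def2-SVP in the gas phase, and a barrier is measured from the minimum at the reactant end of the path. The card's barriers have a median of 36.9 kcal/mol; eight of ten lie between 29.6 kcal/mol and 38.4 kcal/mol. The card checks itself: one member is left out and estimated by the median of the rest, and so each in turn; the mean miss is 2.7 kcal/mol, and 53% of the members are met within two kcal/mol. The estimate for this reaction is 36.9 kcal/mol: the median of the members beside it. 38.3 kcal/mol is the barrier from this reaction's own calculation. Held against the range that eight in ten of the card's barriers fill, this barrier lies at its upper edge, within 0.1 kcal/mol of that end. The estimate is 1.4 kcal/mol too low; this miss is smaller than the card's mean error, 2.7 kcal/mol. The card tells the two breaking bonds by their length: in each of its reactions the shorter one and the longer one; at the saddle point, the shorter breaking bond (C7-S1 here): between 2.13 Å and 2.29 Å in eight of ten of the card's reactions, 2.22 Å by the card's estimate, 2.24 Å in the calculation; the longer breaking bond (C6-S1 here): between 2.41 Å and 2.49 Å in eight of ten of the card's reactions, 2.44 Å by the card's estimate, 2.46 Å in the calculation.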